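Notes to self on `C/[C:9](N)=[CH:6]/[CH:4](N)[CH:7]=O>>C[C:9](N)([CH:7]=O)/[CH:6]=[CH:4]\N`, starting from the drawing. In `C/[C:9](N)=[CH:6]/[CH:4](N)[CH:7]=O`, C9 carries a methyl group and an amino group and is double-bonded to C6. C6 is a plain methine carbon, joined on its other side to C4. C4 carries the second amino group and the formyl carbon C7. So the three-carbon chain C9, C6, C4 has an amino group at each end, and the aldehyde hangs on the saturated end.

In `C[C:9](N)([CH:7]=O)/[CH:6]=[CH:4]\N` the formyl group sits on C9 instead. Reading the two drawings against each other: C9-C7 forms and C4-C7 breaks. C4-C6 rises to a double bond, while C9-C6 drops to a single bond. The formyl carbon moves from one end of the three-carbon chain to the other, and the double bond moves the opposite way. At the saddle point the reacting atoms C9, C6, C4 and C7 form a ring of four atoms.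

The saddle point and the minima on either side of it were optimised at B3LYP-D3(BJ)/def2-SVP. Every other level is a single point on those same structures.

Questions I want answered before I quote any number from this step. How high is the barrier for carrying a formyl group across this four-atom ring? What does each of the other levels give for it? What does each say about the energy difference between the two ends of the path? By how much does each barrier differ from the one at the geometry's own level?

Convention, said once: what follows is electronic energy at B3LYP-D3(BJ)/def2-SVP in the gas phase wherever nothing else is named, with each barrier counted from the minimum at the reactant end of the path.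

Barriers come next. Keeping the structures of the saddle point and of the minima on both sides as B3LYP-D3(BJ)/def2-SVP gave them, the barrier in electronic energy above the minimum at the reactant end of the path in the gas phase is 54.3 kcal/mol at B3LYP-D3(BJ)/def2-SVP, 55.6 kcal/mol at B3LYP/def2-SVP, 60.0 kcal/mol at M06-2X/def2-TZVP and 62.3 kcal/mol at ωB97M-V/def2-TZVP.

Now the reaction energies, in the same order of levels. The geometry's own level yields a reaction energy of 3.3 kcal/mol in electronic energy between the minima at the two ends of the path at B3LYP-D3(BJ)/def2-SVP in the gas phase. The dispersion-free single point comes out with a reaction energy of 4.6 kcal/mol in electronic energy between the minima at the two ends of the path at B3LYP/def2-SVP//B3LYP-D3(BJ)/def2-SVP in the gas phase. Next on the list stands a reaction energy of 2.5 kcal/mol in electronic energy between the minima at the two ends of the path at M06-2X/def2-TZVP//B3LYP-D3(BJ)/def2-SVP in the gas phase. The remaining level has a reaction energy of 2.7 kcal/mol in electronic energy between the minima at the two ends of the path at ωB97M-V/def2-TZVP//B3LYP-D3(BJ)/def2-SVP in the gas phase.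

Then the shifts of the barrier, again level by level. Set against B3LYP-D3(BJ)/def2-SVP, B3LYP/def2-SVP//B3LYP-D3(BJ)/def2-SVP raises the barrier, counted from the minimum at the reactant end of the path, by 1.3 kcal/mol, both in electronic energy in the gas phase. Set against B3LYP-D3(BJ)/def2-SVP, M06-2X/def2-TZVP//B3LYP-D3(BJ)/def2-SVP raises the barrier, counted from the minimum at the reactant end of the path, by 5.7 kcal/mol, both in electronic energy in the gas phase. Set against B3LYP-D3(BJ)/def2-SVP, ωB97M-V/def2-TZVP//B3LYP-D3(BJ)/def2-SVP raises the barrier, counted from the minimum at the reactant end of the path, by 8.0 kcal/mol, both in electronic energy in the gas phase.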